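`c1ccc(O/[CH:2]=[CH:4]/[CH:6]=[CH2:8])cc1.FC[CH:9]=[O:1]`

Two new bonds have to be made in this step, C2-C9 and C8-O1, and the reaction as drawn is `c1ccc(O/[CH:2]=[CH:4]/[CH:6]=[CH2:8])cc1.FC[CH:9]=[O:1]>>FC[C@@H:9]1[C@H:2](Oc2ccccc2)[CH:4]=[CH:6][CH2:8][O:1]1`. The diene `[CH2:8]=[CH:6]/[CH:4]=[CH:2]/Oc1ccccc1` carries its phenoxy group on C2 and ends in a methylene carbon, C8. The heterodienophile `[O:1]=[CH:9]CF` brings the carbonyl carbon C9, which bears the fluoromethyl group, and the carbonyl oxygen O1. C2 bonds to the carbonyl carbon and C8 to the oxygen, so the two ends of the diene are tied to the two ends of the carbon-oxygen double bond. The bonds in between stay in place and change their order: C2-C4 drops to a single bond, C6-C8 drops to a single bond, C4-C6 rises to a double bond, and C9-O1 drops to a single bond. The product `FC[C@H:9]1[O:1][CH2:8][CH:6]=[CH:4][C@H:2]1Oc1ccccc1` is a six-membered ring made of O1, C8, C6, C4, C2 and C9, with its double bond between C4 and C6. As drawn, from left to right, this step is a hetero-Diels-Alder reaction of a diene with a heterodienophile.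

The saddle point of this step and the minima on both sides were optimised at B3LYP-D3(BJ)/def2-SVP in the gas phase. At that saddle point the reacting atoms form a ring of six atoms, and the transition state is endo. Every other level named below is a single point on those geometries. Two questions stay open. How high is the barrier at each level? And how far does each single point stand from the level of the geometry?

The setting, unless another is named: electronic energy, B3LYP-D3(BJ)/def2-SVP, the gas phase, with a barrier measured from the separated molecules. The optimisation's own level gives a barrier of 18.6 kcal/mol in electronic energy above the separated molecules at B3LYP-D3(BJ)/def2-SVP in the gas phase. The first single point uses the same basis set with the dispersion term left out, and it comes to a barrier of 27.7 kcal/mol in electronic energy above the separated molecules at B3LYP/def2-SVP//B3LYP-D3(BJ)/def2-SVP in the gas phase. The two remaining single points share one basis set. The first of them yields a barrier of 24.9 kcal/mol in electronic energy above the separated molecules at M06-2X/def2-TZVP//B3LYP-D3(BJ)/def2-SVP in the gas phase. The second yields a barrier of 25.2 kcal/mol in electronic energy above the separated molecules at ωB97M-V/def2-TZVP//B3LYP-D3(BJ)/def2-SVP in the gas phase.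

Now the reaction energies, in the same order. The optimisation's own level assigns the step a reaction energy of -24.6 kcal/mol in electronic energy between the separate, relaxed molecules of the two sides at B3LYP-D3(BJ)/def2-SVP in the gas phase. The single point with the dispersion term left out has a reaction energy of -16.2 kcal/mol in electronic energy between the separate, relaxed molecules of the two sides at B3LYP/def2-SVP//B3LYP-D3(BJ)/def2-SVP in the gas phase. The first of the two remaining single points comes to a reaction energy of -25.9 kcal/mol in electronic energy between the separate, relaxed molecules of the two sides at M06-2X/def2-TZVP//B3LYP-D3(BJ)/def2-SVP in the gas phase. The second comes to a reaction energy of -25.7 kcal/mol in electronic energy between the separate, relaxed molecules of the two sides at ωB97M-V/def2-TZVP//B3LYP-D3(BJ)/def2-SVP in the gas phase.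

That leaves the shifts of the barrier against the level of the geometry, taken in the same order once more. At B3LYP-D3(BJ)/def2-SVP, in electronic energy, the D3(BJ) dispersion term lowers the barrier, counted from the separated molecules, by 9.1 kcal/mol. For the first of the two remaining single points, set against B3LYP-D3(BJ)/def2-SVP, M06-2X/def2-TZVP//B3LYP-D3(BJ)/def2-SVP raises the barrier, counted from the separated molecules, by 6.3 kcal/mol; both barriers are in electronic energy in the gas phase. For the second, set against B3LYP-D3(BJ)/def2-SVP, ωB97M-V/def2-TZVP//B3LYP-D3(BJ)/def2-SVP raises the barrier, counted from the separated molecules, by 6.6 kcal/mol; both barriers are in electronic energy in the gas phase.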